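Six reacting atoms make up the ring in which the bonds change, and the drawing names them: `CS/[CH:7]=[CH:4]/[CH:1]=[CH2:8].C[C:9](C(=O)C(F)(F)F)=[CH2:2]>>CS[C@@H:7]1[CH:4]=[CH:1][CH2:8][CH2:2][C@@:9]1(C)C(=O)C(F)(F)F`. As drawn, from left to right, this step is a Diels-Alder reaction. Read from the left, C7, the end of the four-carbon chain that carries the sulfur, meets C9, the carbon that carries the methyl and trifluoroacetyl groups. The methylene end C8 meets the methylene end C2. The two new bonds are C8-C2 and C7-C9. Inside the chain, C1-C4 rises to a double bond, while C8-C1 and C4-C7 each drop to a single bond. C2-C9 drops to a single bond as well. The product is a six-membered ring with its one double bond at C1-C4, and C7 and C9 stand side by side in it. The saddle point between the two ends is exo, with the trifluoroacetyl carbonyl group s-cis to the reacting C2-C9 double bond.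

How high is that saddle point? And how far does the figure move when the kind of energy or the method changes? To fix the yardstick, unless the sentence names something else, read every energy as electronic energy at ωB97M-V/def2-TZVP on geometries from B3LYP-D3(BJ)/def2-SVP in the gas phase and every barrier as measured from the separated molecules. Read that way, the calculation places the step at a barrier that comes to 14.0 kcal/mol above the separated molecules, in electronic energy at ωB97M-V/def2-TZVP//B3LYP-D3(BJ)/def2-SVP in the gas phase.

Zero-point energy is the vibrational energy that a molecule keeps even in its lowest state. With that term included, the step shows a barrier that comes to 15.9 kcal/mol above the separated molecules, in electronic energy with zero-point energy at ωB97M-V/def2-TZVP//B3LYP-D3(BJ)/def2-SVP in the gas phase. Enthalpy gives a barrier that comes to 15.1 kcal/mol above the separated molecules, in enthalpy at ωB97M-V/def2-TZVP//B3LYP-D3(BJ)/def2-SVP in the gas phase. Free energy brings a barrier that comes to 29.8 kcal/mol above the separated molecules, in free energy (harmonic, 1 atm) at ωB97M-V/def2-TZVP//B3LYP-D3(BJ)/def2-SVP in the gas phase. With the low modes handled after Grimme, the step has a barrier that comes to 30.4 kcal/mol above the separated molecules, in free energy (low modes after Grimme, 1 atm) at ωB97M-V/def2-TZVP//B3LYP-D3(BJ)/def2-SVP in the gas phase. With the standard state changed, the harmonic treatment gives a barrier that comes to 27.9 kcal/mol above the separated molecules, in free energy (harmonic, 1 M) at ωB97M-V/def2-TZVP//B3LYP-D3(BJ)/def2-SVP in the gas phase. The Grimme treatment on that same standard state gives a barrier that comes to 28.5 kcal/mol above the separated molecules, in free energy (low modes after Grimme, 1 M) at ωB97M-V/def2-TZVP//B3LYP-D3(BJ)/def2-SVP in the gas phase.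

Now keep the geometries and swap the method. In the calculation, with the saddle point and the minima on both sides kept as optimised at B3LYP-D3(BJ)/def2-SVP, the barrier in electronic energy above the separated molecules in the gas phase comes to 3.7 kcal/mol at B3LYP-D3(BJ)/def2-SVP, 9.1 kcal/mol at B3LYP-D3(BJ)/def2-TZVP, 2.9 kcal/mol at PBE0-D3(BJ)/def2-SVP, 11.3 kcal/mol at ωB97X-D/6-311+G(d,p) and 14.0 kcal/mol at ωB97M-V/def2-TZVP. Taking the methods one at a time, with B3LYP-D3(BJ)/def2-SVP as the reference, B3LYP-D3(BJ)/def2-TZVP//B3LYP-D3(BJ)/def2-SVP gives a barrier, counted from the separated molecules, that is 5.4 kcal/mol higher, in electronic energy in the gas phase. Next, with B3LYP-D3(BJ)/def2-SVP as the reference, PBE0-D3(BJ)/def2-SVP//B3LYP-D3(BJ)/def2-SVP moves the barrier, counted from the separated molecules, by no more than 0.8 kcal/mol, in electronic energy in the gas phase: the two values count as about the same. Then, with B3LYP-D3(BJ)/def2-SVP as the reference, ωB97X-D/6-311+G(d,p)//B3LYP-D3(BJ)/def2-SVP gives a barrier, counted from the separated molecules, that is 7.6 kcal/mol higher, in electronic energy in the gas phase.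

The step shows a -26.3 kcal/mol reaction energy between the minima at the two ends of the path, in electronic energy at B3LYP-D3(BJ)/def2-SVP in the gas phase. It ends on a -31.4 kcal/mol reaction energy between the minima at the two ends of the path, in electronic energy at ωB97M-V/def2-TZVP//B3LYP-D3(BJ)/def2-SVP in the gas phase.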